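`C/N=C(\N)[CH:5]=[O:7]`

Three atoms carry everything that changes here: C5, its hydrogen H5, and O7. They close a ring of three atoms at the transition state, and H5 travels across it. The reactant is `C/N=C(\N)[CH:5]=[O:7]`, an aldehyde group attached to a carbon that also bears an amino group and a methylated imine nitrogen. The product is `C/N=C(\N)[C-:5]=[OH+:7]`, drawn with a negative formal charge on C5 and a positive one on O7. Reading one drawing against the other, C5-H5 breaks and O7-H5 forms. The rest of the skeleton is drawn the same on both sides.

A drawing says which bonds change and nothing about how. What has to be known? Where on the path does the transition state lie? How high is it? Where does H5 stand between its two partners at the top, and where does it stand further on toward the product? Does the path show one stage or several?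

Two conventions come in ahead of any number. For the bonds, by bond order is meant the Wiberg bond order in the IAO basis. For the energies, barriers are counted from the minimum at the reactant end of the path; unless something else is named they are given in electronic energy, in the gas phase, at B3LYP-D3(BJ)/def2-SVP.

The question of stages is the quickest to settle: the path runs in one stage. There is then a single top to look for, and the thing to watch there is H5 inside the three-membered ring, with its distance to C5 on one side and to O7 on the other. In the calculation, at 36% of the stretch of the path in which the bonds change the electronic energy at B3LYP-D3(BJ)/def2-SVP in the gas phase is 89.4 kcal/mol above the minimum at the reactant end of the path, with O7-H5 at 1.17 Å (bond order 0.37), C5-H5 at 1.27 Å (0.48). This point is the saddle point itself, as the transition state comes at 36% of the stretch of the path in which the bonds change. How is that position to be called? The computed bond changes give the measure: judged by how far the bond changes have come, the transition state is central.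

How far does each bond have to travel along the path to reach its own midpoint? For the bond that breaks, C5-H5 reaches half of its change at 38% of the stretch of the path in which the bonds change. For the bond that forms, O7-H5 reaches half of its change at 44% of that stretch.

Now the height. A sceptic asks whether a single method is to be trusted with it, and two are at hand. The path's own top corresponds to a barrier of 89.4 kcal/mol in electronic energy above the minimum at the reactant end of the path at B3LYP-D3(BJ)/def2-SVP in the gas phase. A second functional with another basis, applied to the same geometries, yields a barrier of 86.7 kcal/mol in electronic energy above the minimum at the reactant end of the path at ωB97M-V/def2-TZVP//B3LYP-D3(BJ)/def2-SVP in the gas phase.

What remains is the far side of the top. The thing to look at there is again H5: its distance to O7, its distance to C5, and the energy that goes with them. Toward the product end, at 79% of the stretch of the path in which the bonds change the electronic energy at B3LYP-D3(BJ)/def2-SVP in the gas phase is 75.1 kcal/mol above the minimum at the reactant end of the path, with O7-H5 at 0.99 Å (bond order 0.71), C5-H5 at 1.50 Å (0.10).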